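Reactant, `C[SiH:6](C)[C:3](c1ccco1)=[O:1]`: C3 is a carbonyl carbon, double-bonded to O1, and its other two bonds go to a furan ring and to the silicon Si6. Si6 bears two methyl groups and one hydrogen. Product, `C[SiH:6](C)[O:1][C:3]c1ccco1`. The step drawn here, read from left to right, is a 1,2-shift of silicon from carbon to oxygen in an acylsilane. The furan ring has five atoms, four carbons and one oxygen, and C3 is attached to the ring carbon next to that oxygen. In the reactant, O1 is a terminal oxygen with a single partner, C3. Si6-C3 breaks and Si6-O1 forms, so one bond is lost and one is made, and Si6 passes from C3 to O1. C3-O1 drops to a single bond. O1 in the product has two single bonds, one to C3 and one to Si6. C3 in the product is drawn with two bonds, to O1 and to the furan carbon, and with no hydrogen: a carbene carbon. Neither structure carries a formal charge. One level serves throughout, B3LYP-D3(BJ)/def2-SVP, and the energies are electronic; a solvent model enters by single points alone, on the geometries optimised in the gas phase; the zero of every barrier is the reactant at its lowest located minimum. In the gas phase this step's barrier is 36.2 kcal/mol; in a conductor-like polarizable continuum model of toluene it is 36.3 kcal/mol: a change of +0.1 kcal/mol. Looking at all 105 counted steps of this class, the same change of medium shifts the barrier by +0.5 kcal/mol in the median, and by +0.1 kcal/mol to +0.9 kcal/mol in eight of ten; this step belongs to those counted and lies at the lower edge of that span. With a further step of the class in view, the barrier in the gas phase plus 0.5 kcal/mol serves as the estimate of the one in the conductor-like model of toluene; the margin on that is 0.4 kcal/mol, the farthest that the span runs from its median; such a margin leaves the continuum model's own error aside; at 0.4 kcal/mol the margin is over half of the median's 0.5 kcal/mol: the rule says which way the barrier shifts rather than how far. Worked through for this step, 36.2 kcal/mol plus 0.5 kcal/mol equals 36.7 kcal/mol, and the calculation in the conductor-like model of toluene has 36.3 kcal/mol, and that leaves 0.4 kcal/mol, inside the margin; with nothing added the gap would be 0.1 kcal/mol: on this step the rule does worse than leaving the barrier as it is.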